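Which groups sit on and next to the reacting atoms in `COCC[C:5](C)=[O+:8][BH-:3](C)C>>COCC[C@@H:5](C)[O:8][B:3](C)C`? On the left, C5 carries a methyl group and a two-carbon chain that ends in a methoxy group, and it is double-bonded to O8. Two methylene groups separate C5 from the oxygen of that methoxy group. O8 bears a formal positive charge and is also bonded to B3. B3 bears a formal negative charge, two methyl groups and H3. The two formal charges are equal and opposite, and they stand on neighbouring atoms, so the molecule as a whole is neutral.

What stands on the right? C5 carries four different substituents: the former H3, O8, the methyl group and the chain, and it is drawn with a defined configuration. O8 links C5 to B3, and B3 keeps its two methyl groups. The right side is drawn free of formal charges. The chain and its methoxy group stand on C5 on both sides.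

The step drawn here, read from left to right, is a hydride shift from boron to carbon in the Lewis adduct of a borane and a carbonyl compound.

Which bonds change, and between which atoms? One bond forms, H3-C5, and one breaks, B3-H3. H3 leaves B3 and ends on C5. On the left, C5 and B3 are both bonded to O8, so H3 passes between two atoms that share one neighbour. C5-O8 drops to a single bond. B3-O8 is drawn as a single bond on both sides.

How does each reacting atom count its neighbours? B3 goes from four neighbours on the left to three on the right. C5 goes from three to four. O8 has two on both sides, C5 and B3.

Which atoms stay outside the change? All the bonds on the list of changes lie among H3, C5, B3 and O8. The two methyl groups on B3, the methyl group on C5 and the chain with its methoxy group keep their own bonds as drawn.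

At B3LYP-D3(BJ)/def2-SVP in the gas phase: electronic energies, counted from the minimum at the reactant end of the path; a bond's progress is the share made of its change in Wiberg bond order between the path's two ends.

12.8 kcal/mol up to the saddle point, -39.3 kcal/mol from end to end of the path.

At the saddle point H3-C5 measures 1.97 Å (bond order 0.09) and B3-H3 measures 1.26 Å (bond order 0.81).

At the saddle point the two forming and breaking bonds have come 11% of their way on the mean; its class, 85 steps computed alike, has a median of 10%, with eight of ten from 4% to 14%: this step lies inside that span.

Cut in two at their median reaction energy, -37.5 kcal/mol, these steps part so: the more downhill half has its saddle points at a median of 12%, the other half at 10%: 2 points apart, the more downhill half the further along, but step by step the tie is weak (a correlation of -0.16 between reaction energy and progress; short of -0.50): in this class the two halves do not part clearly; this step is of the more downhill half.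

Three classes computed alike, in the order of their median reaction energies, each with that median and with the median of how far the bonds have come at its saddle points: this step's class, 85 steps: -37.5 kcal/mol, 10%; a rearrangement of an isocyanide to a nitrile, 195 steps: -19.3 kcal/mol, 61%; a 1,5-shift of an acyl group between the two oxygens of an enol ester of a 1,3-dicarbonyl compound, 175 steps: +0.3 kcal/mol, 50%.

A next step of this step's class has 6 points to allow for around the class's median: eight of ten or more of its steps keep within that.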